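The forecaster could see the structures and which bonds change, and it could see no energy and no length from the calculation. The step as drawn is `O(C)c1c(cc2CC[C@H]3[C@]4(C)CCC[C@]3(OC4=O)Cc2[c:1]1[O-:4])C(C)C.[Br:2][CH2:7]c1ccc(cc1)F>>c1c2CC[C@@H]3[C@]4(CCC[C@]3(C)C(=O)O4)Cc2[c:1]([O:4][CH2:7]c2ccc(cc2)F)c(OC)c1C(C)C.[Br-:2]`. In kind, the step is a displacement of halide from an alkyl halide by an aryloxide.

In the substrate, O4 carries the negative charge and sits on C1 of a benzene ring that also bears a methoxy group and an isopropyl group. The fluorobenzyl bromide holds Br2 on the methylene carbon C7, with a fluorine para on its ring. The bond O4-C7 forms and C7-Br2 breaks. In the product O4 is bonded to C7, and bromide stands apart as an anion.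

The forecaster reasoned that O4 would attack C7 from the rear while bromide left. It thought that a bare anion would be very reactive. It judged that the oxygen would be a moderate nucleophile, since its charge would spread into the ring. The groups flanking O4 should raise the barrier slightly, though a primary benzylic carbon should remain open to attack. The forecaster expected the fluorophenyl ring to support the transition state through overlap with the two changing bonds. It expected the step to release energy clearly, since bromide would be a stable leaving anion and a strong carbon-oxygen bond would form. The forecaster pictured a fairly loose transition state, and it expected moderately long values for both changing bonds. The forecaster argued that the partners would begin bound to each other, so the entropy cost should be small. It guessed a free energy barrier, along with a length for O4-C7 and one for C7-Br2.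

The neural network potential OrbMol v2 provided both energies and geometries. Gas-phase free energy (298 K, 1 atm, low modes after Grimme) is meant, measured from the complex of both partners, if nothing else is said. GFN2-xTB supplied both the charges and the Wiberg bond orders.

For the height of the step, the calculation arrives at a 13.9 kcal/mol barrier. The blind forecast of 12.0 kcal/mol for the barrier lies 1.9 kcal/mol under the calculated value. The path was followed from one initial conformer.

At the transition state the reacting atoms make an angle O4-C7-Br2 of 165° in the transition state. Its bonds carry an O4-C7 bond order of 0.28 in the transition structure, a C7-Br2 bond order of 0.48 and a C1-O4 bond order of 1.29. The substrate has given up charge at the saddle point, and the fluorobenzyl bromide has taken up charge at the transition state.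

On the bromine side, the optimised structures show C7-Br2 at 1.98 Å at the reactant end of the path and C7-Br2 measuring 2.45 Å at the saddle point. The guess of 2.35 Å for C7-Br2 is 0.10 Å shorter than the calculated value.

The oxygen side comes next, where the computed geometries have O4-C7 of length 1.45 Å in the path's last minimum and O4-C7 measuring 2.09 Å in the transition structure. The forecast of 2.05 Å for O4-C7 is 0.04 Å shorter than the calculated value. The potential was fitted to ωB97M-V/def2-TZVPD.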